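`C/[N+:6]([O-:7])=[CH:5]/C1CC1.N#CC[C:3]#[CH:9]>>C[N:6]1[O:7][C:3](CC#N)=[CH:9][C@@H:5]1C1CC1`

`C=C/[CH:5]=[N+:6](/C)[O-:7].N#CC[C:3]#[CH:9]>>C=C[C@H:5]1[N:6](C)[O:7][C:3](CC#N)=[CH:9]1`

Each of the two reactions drawn here, read from left to right, is a 1,3-dipolar cycloaddition of a nitrone to an alkyne.

Same in the cyclopropyl member and the vinyl member: the alkyne. C3 and C9 are its triple-bonded carbons. C9 is the terminal one and carries a hydrogen; C3 carries a methylene that leads on to a cyano group. The nitrone core is shared too: C5 is double-bonded to N6, N6 carries a methyl group and the positive formal charge, and O7, single-bonded to N6, carries the negative one. C5 also has one hydrogen.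

In both reactions two bonds form, C5-C9 and O7-C3, and nothing is drawn as breaking. C5-N6 drops to a single bond, and C9-C3 drops to a double bond.

The one group that changes sits on C5: a cyclopropyl ring in the cyclopropyl member, a vinyl group in the vinyl member. It stands directly on an atom that gains a bond. Each product is a neutral five-membered ring running O7, N6, C5, C9, C3, with C9-C3 as its one ring double bond. The methyl group stays on N6, the cyano-bearing methylene on C3, and the changed group on C5, now a stereocentre.

The geometries come from B3LYP-D3(BJ)/def2-SVP for both levels; every barrier below is an electronic energy in the gas phase; a gap is called only where it is larger than 1.0 kcal/mol; for either member a barrier is the height above the separated molecules. For the cyclopropyl member the barrier at B3LYP-D3(BJ)/def2-SVP is 5.5 kcal/mol, for the vinyl member it is 7.8 kcal/mol: the two lie 2.3 kcal/mol apart, and the cyclopropyl member has the lower barrier. At B3LYP-D3(BJ)/def2-TZVP one finds a barrier of 10.4 kcal/mol for the cyclopropyl member and of 12.7 kcal/mol for the vinyl member; the gap is 2.3 kcal/mol, and the lower barrier is the cyclopropyl member's. The barriers move by +4.9 kcal/mol for the cyclopropyl member and by +4.9 kcal/mol for the vinyl member between B3LYP-D3(BJ)/def2-SVP and B3LYP-D3(BJ)/def2-TZVP: taken as the vinyl member's barrier less the cyclopropyl member's, the gap is +2.3 kcal/mol before the change and after, the same to the tenth. Over 266 counted pairs, made of 274 reactions of this class, barriers move by 4.9 kcal/mol in the median, gaps by 0.4 kcal/mol, each taken without its sign; in eight of ten pairs the gap moves by 0.8 kcal/mol at most; where the gap is called at B3LYP-D3(BJ)/def2-SVP, in 183 pairs, the order holds at B3LYP-D3(BJ)/def2-TZVP in 165, turns in none and is too close to call in 18; the count takes in this pair too. As for a further pair of this class, the gap at B3LYP-D3(BJ)/def2-TZVP is estimated as the gap at B3LYP-D3(BJ)/def2-SVP, plus or minus 0.8 kcal/mol in eight cases of ten; the barriers themselves move at least twice as far: 4.9 kcal/mol in the median against 0.4 kcal/mol; these numbers are on the change of level alone, not on how true either level is. With 0.0 kcal/mol, the move of this pair's gap lies within the allowance of 0.8 kcal/mol; the pair's order holds: the cyclopropyl member has the lower barrier at B3LYP-D3(BJ)/def2-SVP and at B3LYP-D3(BJ)/def2-TZVP.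

How often such an estimate holds was counted on some computed cases of the class; for further cases it may hold less often.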